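Groups on the reacting atoms, read straight off the drawing: `COC(=O)[C:7](C#N)=[N+:8]=[N-:3].C[CH:5]=[CH2:4]>>COC(=O)[C@@:7]1(C#N)[N:8]=[N:3][C@@H:5](C)[CH2:4]1`. On the left, C7 carries two groups, the methyl ester and the cyano group, and has no hydrogen. It is double-bonded to N8, which is double-bonded to the terminal N3. Formal charges as drawn: plus on N8, minus on N3. The other molecule is propene, `[CH2:4]=[CH:5]C`, with its double bond between C4 and C5. C5 carries the methyl group and one hydrogen, and C4 is the methylene end with two hydrogens. So the ester and the cyano group share one reacting carbon, the methyl group sits on a reacting carbon of the other molecule, and N8, N3 and C4 carry none of these groups.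

The step drawn here, read from left to right, is a 1,3-dipolar cycloaddition of a diazo compound to an alkene.

Now the account of the step, atom by atom. Two bonds form: C7-C4 and N3-C5. Note the pairing: the carbon with the ester and the cyano group joins the methylene end of propene, and the terminal nitrogen joins the carbon with the methyl group. C7-N8 drops to a single bond, and C4-C5 drops to a single bond. N8-N3 is drawn as a double bond on both sides of the arrow, and the product as drawn has no formal charges.

The product is `COC(=O)[C@:7]1(C#N)[CH2:4][C@H:5](C)[N:3]=[N:8]1`. Going round its ring: C7, N8, N3, C5, C4, and back to C7, a ring of five atoms with one double bond, the one between the two nitrogens. C7 now holds four groups: the ester, the cyano group, N8 and C4. C5 holds the methyl group, its hydrogen, N3 and C4. C4 is a ring methylene between C7 and C5, and the two nitrogens have only their ring bonds. C7 and C5 are both drawn as stereocentres. At the saddle point, C7, N8, N3, C5 and C4 form a ring of five atoms, with the two new bonds still partly made. The path from that saddle point runs down on one side to the two molecules and on the other to this product.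

A bond's progress is the share made of its change in Wiberg bond order from end to end of the path; the energies, electronic, in the gas phase, at B3LYP-D3(BJ)/def2-SVP, count from the complex of the two partners. This step's barrier is 21.0 kcal/mol and its reaction energy -20.1 kcal/mol. The saddle point in numbers: C7-C4 2.24 Å (bond order 0.34) and N3-C5 2.11 Å (bond order 0.38). The 657 steps of its class, computed alike, have a median of 34% for how far the two forming bonds have come at the saddle point, and eight of ten lie between 27% and 39%; here it is 37% on the mean: this step lies inside that span. Of these steps the half with a reaction energy of -23.3 kcal/mol or under has its saddle points at a median of 32%, the other half at 37%: in this class the bonds have come less far at the saddle points of the more downhill steps; this step is of the less downhill half. Its class beside two others computed alike, in the order of their median reaction energies; each gives that median and the median of how far the bonds have come at the saddle points: a 1,3-dipolar cycloaddition of a nitrile imine to an alkene, 273 steps: -56.0 kcal/mol, 23%; this step's class, 657 steps: -23.3 kcal/mol, 34%; an electrocyclic ring opening of a cyclobutene, 210 steps: -9.5 kcal/mol, 45%. At the more reliable ωB97M-V/def2-TZVP the median reaction energy for this step's class would be about -31 kcal/mol in place of -23.3 kcal/mol.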